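In `C1CC([C@@H:1]2[C@H:6]3[CH:7]=[CH:10][C@H:4]([CH:11]=[CH:8]3)[CH2:5]2)C1>>[cH:10]1[cH:7][cH:6][cH:8][cH:11][cH:4]1.C1CC([CH:1]=[CH2:5])C1`, which bonds have to go, which have to come, and what does the calculation say of the step?

Two bonds have to break, C6-C1 and C4-C5, and the right-hand side holds no bond between atoms that were unbonded on the left. As drawn, from left to right, this step is a retro-Diels-Alder loss of an alkene from a bicyclooctadiene to an arene.

The reactant, `[CH:10]1=[CH:7][C@H:6]2[CH:8]=[CH:11][C@@H:4]1[CH2:5][C@@H:1]2C1CCC1`, is a bicyclic hydrocarbon with C6 and C4 as its two bridgeheads, each carrying one hydrogen. Two of its three bridges hold the double bonds C7-C10 and C11-C8, and the third is the saturated two-carbon bridge C5-C1. C1 bears a cyclobutyl group and one hydrogen, and C5 is a methylene carbon. The two breaking bonds differ as drawn: C6-C1 ends at the substituted carbon, C4-C5 at the methylene.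

Two molecules stand on the product side. The first, `[cH:10]1[cH:7][cH:6][cH:8][cH:11][cH:4]1`, is benzene, its six-membered ring made up of C10, C7, C6, C8, C11 and C4. The second, `[CH2:5]=[CH:1]C1CCC1`, is vinylcyclobutane, with C1 as the substituted alkene carbon and C5 as the methylene end. C5-C1 rises to a double bond. In the benzene ring, C6-C7, C6-C8, C10-C4 and C4-C11 gain double-bond character, while C7-C10 and C11-C8 give up the double bonds drawn on the left.

The geometries, the harmonic frequencies and the energies all come from one level, B3LYP-D3(BJ)/def2-SVP in the gas phase; throughout this class one molecule becomes two; both reaction energies are taken between the separate, relaxed molecules of the two sides, the reactant side's energy being taken off the product side's; 298.15 K, every species an ideal gas at 1 atm. This step has an electronic reaction energy of -5.6 kcal/mol; in free energy it stands at -21.6 kcal/mol: a correction of -16.0 kcal/mol. -13.5 kcal/mol is the entropy term by itself: splitting one molecule into two trades vibration for translation and rotation; beside the entropy term stands -2.5 kcal/mol of zero-point energy and thermal enthalpy. Across all classes, over 8,144 computed steps in which one molecule becomes two (none larger than 24 non-hydrogen atoms), -15.1 kcal/mol is the median correction, and from -17.1 kcal/mol to -13.3 kcal/mol lie four in five; for a step whose class is not counted, that gives: electronic reaction energy less 15.1 kcal/mol, margin 2.0 kcal/mol. That margin comes from the steps counted, most of which lose a small molecule, and does not hold for every class: many steps that split a molecule take off about 18 kcal/mol. Within the class, over 149 counted steps, the correction has its median at -16.5 kcal/mol; -17.0 kcal/mol to -15.8 kcal/mol holds four of five; this step's own correction lies inside that range. With the class known, take 16.5 kcal/mol off a further step's electronic reaction energy to get the one in free energy, with a margin of 0.7 kcal/mol, that range's farthest reach from its median; what the margin covers is the correction's spread, not the error of a reaction energy. For this step the coarser estimate is -20.7 kcal/mol, the computed value -21.6 kcal/mol: 0.9 kcal/mol away, inside the coarser rule's margin of 2.0 kcal/mol. With the class known, -5.6 kcal/mol less 16.5 kcal/mol comes to -22.1 kcal/mol, which leaves 0.5 kcal/mol to the computed -21.6 kcal/mol, inside the class's margin of 0.7 kcal/mol; on this step the class's rule is the closer of the two.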